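`c1(C)n(-c2c(cccc2)Cn2nnc(S)c2)c(=O)c2[cH:6][c:9](c(OC)cc2n1)OC.[CH3:3]`

How far apart do C3 and C6 stand at the transition state of this step?

The reaction as drawn is `c1(C)n(-c2c(cccc2)Cn2nnc(S)c2)c(=O)c2[cH:6][c:9](c(OC)cc2n1)OC.[CH3:3]>>Sc1nnn(Cc2ccccc2N2C(=NC3=CC(OC)=[C:9]([C@@H:6]([CH3:3])[C]3C2=O)OC)C)c1`. As drawn, the step is an addition of a small carbon radical to a carbon of a six-membered aromatic ring.

Which bonds change between the two drawings? The methyl radical brings one carbon, C3, and C6-C3 forms. No bond breaks. C6 carries a hydrogen in the substrate and keeps it in the product, where it also bears the methyl group.

What stands next to the reacting ring carbon? One neighbour is C9, which carries a methoxy group. The other neighbour is a ring-fusion carbon that carries the carbonyl group of the adjoining ring.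

What has happened to the ring in the product? The unpaired electron is drawn on that ring-fusion carbon. The ring that holds C6 is drawn with no aromatic bonds, C6 is a saturated carbon, and C6-C9 drops to a single bond.

Now the saddle point. The calculation gives C6-C3 of length 2.22 Å in the transition structure, set against a C6-C3 distance of 1.54 Å at the path's product end.

And the ring bond C6-C9? The optimised structures have C6-C9 measuring 1.37 Å at the reactant end, a C6-C9 distance of 1.39 Å in the transition state and a C6-C9 distance of 1.49 Å at the path's product end.

What is the barrier, and what separates the two sides in energy? For these numbers, the scale is gas-phase free energy (low modes after Grimme, 298 K, 1 atm), from the isolated molecules. The source of geometries and energies is a neural network potential, OrbMol v2. The step as drawn has a barrier that comes to 17.4 kcal/mol. Between its two sides stands a -6.5 kcal/mol reaction energy between the separated, relaxed molecules of both sides. The barrier belongs to one initial conformer. The potential imitates ωB97M-V with def2-TZVPD. The energy of the separated reactants was raised by four tenths of a kcal/mol, a shift fitted to DFT on like steps.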